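What does the step `C=[C:9]=[N:1]/[C:4](C)=[CH:3]/O>>C=[C:9]1[N:1]=[C:4](C)[CH:3]1O` do to its bonds, and what barrier does it carry? A methyl group sits on C4, C3 bears a hydroxyl group and one hydrogen, C9 carries a terminal methylene group, and N1 stands between C9 and C4 with no hydrogen. What changes in this step is this: a carbon-carbon bond forms, a carbon-nitrogen single bond becomes a double bond, a carbon-carbon double bond becomes a single bond and a carbon-nitrogen double bond becomes a single bond; the class of this step holds steps that start from one molecule, taken from a public data set and computed anew, that share one pattern of such changes with it. The class takes in which changing bonds share an atom and leaves out all else in a structure; in size the members go up to 10 non-hydrogen atoms. The reactant is an open chain of five atoms in a row, running from the methylene carbon through C9, N1 and C4 to C3. C9 is the central carbon of a cumulated pair of double bonds, one to the methylene carbon and one to N1. N1 is joined to C4 by a single bond, and C4 is joined to C3 by a double bond. C3 and C9 stand three bonds apart along the chain, so a bond between them closes a ring. C3-C9 forms. C4-C3 drops to a single bond, C4-N1 rises to a double bond, and N1-C9 drops to a single bond. At the saddle point the reacting atoms form a ring of four atoms. New in the product `C=[C:9]1[N:1]=[C:4](C)[CH:3]1O` is a four-membered ring with one nitrogen in it: C3 now bears the hydroxyl group, one hydrogen and the bond to C9, C4 bears the methyl group and the double bond to N1, and C9 bears the double bond to the methylene carbon outside the ring. Gas phase, electronic energies, barriers from the minimum at the reactant end of the path; the geometries come from B3LYP-D3(BJ)/def2-SVP. The barrier of this step: 32.7 kcal/mol at B3LYP/def2-SVP; 32.5 kcal/mol at B3LYP-D3(BJ)/def2-SVP; the move, -0.2 kcal/mol. For that change the class's median is -0.3 kcal/mol over 289 steps computed alike; eight of ten lie between -0.8 kcal/mol and +0.1 kcal/mol; this step lies inside that span. A small median move, -0.3 kcal/mol: the allowance is what to mind; the barrier at B3LYP-D3(BJ)/def2-SVP of a next step computed alike is estimated by its barrier at B3LYP/def2-SVP with the class's median added, give or take 0.5 kcal/mol: the sum lay that near in eight of ten or more of the steps counted. Left as it stands, this step's 32.7 kcal/mol at B3LYP/def2-SVP lies 0.2 kcal/mol from its barrier at B3LYP-D3(BJ)/def2-SVP; the class's median added gives a sum of 32.4 kcal/mol, 0.1 kcal/mol away: within the allowance. This step is itself among the 289 steps counted.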